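`COc1cccc(-c2cc[c:9]([N:5]=[N+:8]=[N-:4])[n:3]c2)c1`

How high is the barrier of this step, and which of the many quoted numbers deserves that name?

Start with the drawing. The azide group sits on C9, and C9 is bonded to the pyridine ring nitrogen N3. The azide chain runs from N5 through N8 to its end atom N4. The other ring neighbour of N3 is a carbon bearing only hydrogen, and the next carbon along carries the methoxyphenyl group, so that group stands on neither reacting atom. The step as drawn is `COc1cccc(-c2cc[c:9]([N:5]=[N+:8]=[N-:4])[n:3]c2)c1>>COc1cccc(-c2cc[c:9]3[n:5][n:8][n:4][n:3]3c2)c1`. As drawn, from left to right, this step is an azide-tetrazole ring closure. The bond N3-N4 forms, and the product as drawn holds a five-membered ring fused to the six-membered one.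

From the structures one would expect the lone pair on N3 to do the attacking at N4. The forecaster reasoned that the main costs would be bending the azide at N8 and turning it to bring N4 toward N3. It thought that the electrons settling into the new ring would pay back part of those costs. The forecaster expected the closed form to end up lower in energy because a linear azide would be traded for a bicyclic system with one extra bond.

Now for numbers. Unless something else is named, an energy here is an electronic energy at ωB97M-V/def2-TZVP on geometries from B3LYP-D3(BJ)/def2-SVP in the gas phase, and a barrier is counted from the reactant at its lowest located minimum. On this footing the calculation finds a barrier in electronic energy above the reactant at its lowest located minimum at ωB97M-V/def2-TZVP//B3LYP-D3(BJ)/def2-SVP in the gas phase that comes to 20.2 kcal/mol. The blind forecast of 24.0 kcal/mol for the barrier in electronic energy above the reactant at its lowest located minimum at ωB97M-V/def2-TZVP//B3LYP-D3(BJ)/def2-SVP in the gas phase lies 3.8 kcal/mol over the calculated value.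

Keep the same saddle point and change the kind of energy. With zero-point energy included, the step shows a barrier in electronic energy with zero-point energy above the reactant at its lowest located minimum at ωB97M-V/def2-TZVP//B3LYP-D3(BJ)/def2-SVP in the gas phase that comes to 19.6 kcal/mol. Enthalpy comes next, with a barrier in enthalpy above the reactant at its lowest located minimum at ωB97M-V/def2-TZVP//B3LYP-D3(BJ)/def2-SVP in the gas phase that comes to 19.0 kcal/mol. Then stands a barrier in free energy (harmonic, 1 atm) above the reactant at its lowest located minimum at ωB97M-V/def2-TZVP//B3LYP-D3(BJ)/def2-SVP in the gas phase that comes to 20.5 kcal/mol.

The treatment of low modes after Grimme places each vibration's entropy between that of a harmonic oscillator and that of a free rotor, the softer the vibration the closer to the rotor, while zero-point energy and enthalpy stay harmonic. That treatment yields a barrier in free energy (low modes after Grimme, 1 atm) above the reactant at its lowest located minimum at ωB97M-V/def2-TZVP//B3LYP-D3(BJ)/def2-SVP in the gas phase that comes to 20.3 kcal/mol. The standard state is the remaining choice: the harmonic route has a barrier in free energy (harmonic, 1 M) above the reactant at its lowest located minimum at ωB97M-V/def2-TZVP//B3LYP-D3(BJ)/def2-SVP in the gas phase that comes to 20.5 kcal/mol, and the low-mode route has a barrier in free energy (low modes after Grimme, 1 M) above the reactant at its lowest located minimum at ωB97M-V/def2-TZVP//B3LYP-D3(BJ)/def2-SVP in the gas phase that comes to 20.3 kcal/mol.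

Where does the count begin? The path has a starting point of its own, and from it the calculation reports a barrier in electronic energy above the minimum at the reactant end of the path at ωB97M-V/def2-TZVP//B3LYP-D3(BJ)/def2-SVP in the gas phase that comes to 20.1 kcal/mol.

Finally, consider where the step leads. The path ends with a -4.6 kcal/mol reaction energy in electronic energy between the minima at the two ends of the path at ωB97M-V/def2-TZVP//B3LYP-D3(BJ)/def2-SVP in the gas phase. The geometry calculation itself yields a 1.3 kcal/mol reaction energy in electronic energy between the minima at the two ends of the path at B3LYP-D3(BJ)/def2-SVP in the gas phase. Counting by molecules gives a -4.5 kcal/mol reaction energy in electronic energy between the separate, relaxed molecules of the two sides at ωB97M-V/def2-TZVP//B3LYP-D3(BJ)/def2-SVP in the gas phase. The blind forecast of -6.0 kcal/mol for the reaction energy in electronic energy between the separate, relaxed molecules of the two sides at ωB97M-V/def2-TZVP//B3LYP-D3(BJ)/def2-SVP in the gas phase lies 1.5 kcal/mol under the calculated value and counts as a hit.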